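`C[N+:7](=[CH2:4])[N-:6]C(=O)c1ccccc1.C[C:2]#[CH:8]`

The forecaster thought first of the benzoyl group on N6. Let us put up what it was looking at: `C[N+:7](=[CH2:4])[N-:6]C(=O)c1ccccc1.C[C:2]#[CH:8]>>C[N:7]1[CH2:4][C:2](C)=[CH:8][N:6]1C(=O)c1ccccc1`. As drawn, from left to right, this step is a 1,3-dipolar cycloaddition of an azomethine imine to an alkyne. Partner A is `[CH2:4]=[N+:7](C)[N-:6]C(=O)c1ccccc1`, which bears C4, N6 and N7, and partner B is `[CH:8]#[C:2]C`, which bears C2 and C8.

We read the drawing slowly before anything else goes on the board. In partner A the methylene carbon C4 is double bonded to N7, and N7 carries a methyl group and the formal positive charge. N7 is joined to N6, and N6 carries the benzoyl group and the formal negative charge. In partner B the triple bond runs between C2, which bears the methyl group, and the terminal carbon C8. Two bonds form, C4-C2 and N6-C8. C4-N7 drops to a single bond and C2-C8 drops to a double bond. The drawn product is a five-membered ring with two neighbouring nitrogens.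

We have no numbers up yet, so we go back to that first thought and follow the forecaster from the structures alone. The forecaster reasoned that the benzoyl group would spread the negative charge of the dipole into the carbonyl. It reasoned that this would stabilise partner A and raise the barrier. The forecaster judged that the lone methyl group of partner B would offer no polar acceleration. The forecaster thought that bending the linear alkyne unit would add a cost of its own. From these points the forecaster inferred a figure for the barrier above the complex of the two partners.

The forecaster expected two forming bonds of unequal length. It reasoned that N6 would be the more nucleophilic end of the dipole and would pair with the unsubstituted carbon C8. That pairing should make N6-C8 the shorter bond, and C4-C2 should stay longer. The forecaster assumed a strongly exothermic step, and it concluded that the transition state would be central in character.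

Now we turn to the calculation. Unless something else is named, an energy here is an enthalpy at ωB97M-V/def2-TZVP on geometries from B3LYP-D3(BJ)/def2-SVP in the gas phase, and a barrier is counted from the complex of the two partners. The path runs in one stage. Next the climb, level by level: the barrier in enthalpy above the complex of the two partners in the gas phase, always with the saddle point and the minima on both sides as optimised at B3LYP-D3(BJ)/def2-SVP, comes to 11.4 kcal/mol at B3LYP-D3(BJ)/def2-SVP, 14.8 kcal/mol at B3LYP/6-31G(d), 11.7 kcal/mol at PBE0-D3(BJ)/def2-TZVP, 13.6 kcal/mol at ωB97X-D/def2-SVP and 14.8 kcal/mol at ωB97M-V/def2-TZVP. The blind forecast of 19.0 kcal/mol for the barrier in enthalpy above the complex of the two partners at ωB97M-V/def2-TZVP//B3LYP-D3(BJ)/def2-SVP in the gas phase came out 4.2 kcal/mol too high. For the whole step the calculation has a reaction energy in enthalpy between the minima at the two ends of the path at ωB97M-V/def2-TZVP//B3LYP-D3(BJ)/def2-SVP in the gas phase that comes to -54.2 kcal/mol.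

Where does the cost of the climb sit? The electronic distortion energy of partner B at B3LYP-D3(BJ)/def2-SVP in the gas phase, 9.0 kcal/mol, is smaller than that of partner A, 14.3 kcal/mol. Against that cost stands an electronic interaction energy of -13.4 kcal/mol between the two distorted partners at the transition state at B3LYP-D3(BJ)/def2-SVP in the gas phase. We take the orbitals next and write the four levels in two columns. The first column holds the HOMO of partner A at -6.1 eV at B3LYP-D3(BJ)/def2-SVP and the LUMO of partner A at -1.9 eV at B3LYP-D3(BJ)/def2-SVP. The second column holds the HOMO of partner B at -7.3 eV at B3LYP-D3(BJ)/def2-SVP and the LUMO of partner B at 1.3 eV at B3LYP-D3(BJ)/def2-SVP. Across the columns, the gap from the HOMO of partner A to the LUMO of partner B at B3LYP-D3(BJ)/def2-SVP, 7.4 eV, is larger than the gap from the HOMO of partner B to the LUMO of partner A at B3LYP-D3(BJ)/def2-SVP, 5.4 eV.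

We go to the saddle point now and take the two new bonds one at a time, with a ruler. The optimised structure has C4-C2 measuring 2.22 Å at the transition state. The forecast of 2.35 Å for C4-C2 came out 0.13 Å too long, which counts as a hit. Across the ring, the saddle point shows N6-C8 measuring 2.29 Å. The forecast of 2.20 Å for N6-C8 came out 0.09 Å too short, which counts as a hit. But the guess that N6-C8 would be the shorter bond does not hold: at the saddle point C4-C2 is the shorter. For scale we write beside them C4-C2 measuring 1.52 Å at the product end of the path and N6-C8 measuring 1.41 Å.

Lengths are one ruler, and we want a second one. The bond orders are of Wiberg's kind, in the IAO basis and the charges are IAO charges, at B3LYP-D3(BJ)/def2-SVP. Both alkyne carbons get a line on the board. C2 carries -0.03 e on C2 at the reactant end of the path and -0.07 e on C2 at the transition state. C8 carries -0.25 e on C8 at the reactant end of the path and -0.18 e on C8 at the transition state.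

How far have the bonds come in terms of bond order? The saddle point has C4-C2 with a bond order of 0.31 and N6-C8 with a bond order of 0.25. The old bonds stand beside them: C4-N7 with a bond order of 1.42 and C2-C8 with a bond order of 2.52. C4-C2 stands at 31% of its change in bond order, and N6-C8 stands at 22% of its change in bond order. On average the two forming bonds stand at 27% of their change in bond order. The blind forecast that the transition state would be central does not hold: this is an early transition state.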